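Bonds to sort out in `CC(C)(C)O[C:10]1=[C:6](Cl)[C:9](=[O:4])[C:5](=[O:7])[O:2]1>>CC(C)(C)O[C:10]([C:6](Cl)=[C:9]=[O:4])=[O:2].[C-:5]#[O+:7]`: O2-C5 and C5-C9 break, and no bond forms between atoms that were apart. The step drawn here, read from left to right, is a loss of carbon monoxide from a furan-2,3-dione to an alpha-oxoketene.

The reactant is a five-membered ring made of O2, C5, C9, C6 and C10. O2 is the ring oxygen, bonded to C5 and to C10. C5 carries the carbonyl oxygen O7, and its ring neighbour C9 carries the carbonyl oxygen O4, which puts two carbonyl carbons side by side in the ring. C6 bears the chlorine. C10 bears the tert-butoxy group through that group's oxygen. The one double bond among the ring atoms is C6-C10. No ring atom carries a hydrogen.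

Start at C5, the carbon that has to go. It is bonded to O2 and to C9 in the ring, and both of those bonds break, which opens the ring and frees C5 with O7 as carbon monoxide. C5-O7 rises to a triple bond. On the other side of the break, O2-C10 rises to a double bond, C6-C10 drops to a single bond and C9-C6 rises to a double bond. C9-O4 is drawn double on both sides, with no change to read off the drawing.

The organic product is an open chain with no ring left in it. C10 is now an ester carbonyl carbon, holding O2 and the tert-butoxy group, and C9 is the middle carbon of the new ketene unit, bonded to C6 and O4 alone. The chlorine stays on C6, and the tert-butyl group takes no part in any of the bond changes.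

Counted from the reactant at its lowest located minimum; in this class one molecule passes through the saddle point; all at B3LYP-D3(BJ)/def2-SVP, geometries and harmonic frequencies too, as an ideal gas at 298.15 K and 1 atm. A Gibbs free energy of activation adds to the electronic barrier the changes in zero-point energy, thermal enthalpy and, times minus the temperature, entropy. This reaction's barrier: 21.5 kcal/mol in electronic energy, 18.3 kcal/mol in free energy; the correction is -3.2 kcal/mol. The entropy term alone comes to -1.4 kcal/mol: a single molecule keeps its translation and nearly all its rotation on the way to the saddle point. 313 reactions counted for the class: a median correction of -4.0 kcal/mol, four in five between -4.5 kcal/mol and -3.2 kcal/mol; here it lies at the upper end of that range. What to try on a further reaction of the class: take off 4.0 kcal/mol, allow a margin of 0.8 kcal/mol; at least four cases in five stayed inside that. 21.5 kcal/mol less 4.0 kcal/mol leaves 17.5 kcal/mol; computed: 18.3 kcal/mol; the gap, 0.8 kcal/mol, lies inside the margin.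

How often such an estimate holds was counted on some computed cases of the class; for further cases it may hold less often.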